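`C/[N:1]=[CH:6]/[O:5][c:2]1ccc(-c2ncco2)cn1`

All right, two bonds are on the board today, C2-N1 and C2-O5, and this is the step that holds them: `C/[N:1]=[CH:6]/[O:5][c:2]1ccc(-c2ncco2)cn1>>C[N:1]([CH:6]=[O:5])[c:2]1ccc(-c2ncco2)cn1`. C2-N1 forms and C2-O5 breaks. The step drawn here, read from left to right, is a Chapman rearrangement.

Let us read the left side slowly. C2 belongs to the six-membered ring, and it holds O5. O5 is joined to C6, C6 carries one hydrogen and a double bond to N1, and N1 bears a methyl group. Now the right side. N1 holds the methyl group, C2 and C6 at once, and O5 is bonded to C6 alone. In the same step O5-C6 rises to a double bond and C6-N1 drops to a single bond. The six-membered ring carries a five-membered ring as a substituent on both sides of the arrow.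

So the ring carbon C2 trades O5 for N1. What stands between these two structures? How high is the saddle point, and which number do we mean when we say "the barrier"? We need a convention on the board. Here is ours: unless something else is named, an energy here is an electronic energy at ωB97M-V/def2-TZVP on geometries from B3LYP-D3(BJ)/def2-SVP in the gas phase and a barrier is counted from the reactant at its lowest located minimum.

With that settled, the calculation arrives at a barrier of 37.9 kcal/mol at ωB97M-V/def2-TZVP//B3LYP-D3(BJ)/def2-SVP in the gas phase, in electronic energy, above the reactant at its lowest located minimum.

Now we keep the structures fixed and ask the same question of other levels of theory. How do the values line up? In the calculation, the barrier in electronic energy above the reactant at its lowest located minimum in the gas phase, always with the saddle point and the minima on both sides as optimised at B3LYP-D3(BJ)/def2-SVP, comes to 38.6 kcal/mol at B3LYP-D3(BJ)/def2-SVP, 38.9 kcal/mol at B3LYP-D3(BJ)/6-31G(d), 37.8 kcal/mol at B3LYP-D3(BJ)/def2-TZVP and 37.9 kcal/mol at ωB97M-V/def2-TZVP.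

We can read each value against the level that supplied the geometries. From B3LYP-D3(BJ)/def2-SVP to B3LYP-D3(BJ)/6-31G(d)//B3LYP-D3(BJ)/def2-SVP the barrier, counted from the reactant at its lowest located minimum, moves by 0.3 kcal/mol: the two values count as about the same; both barriers are in electronic energy in the gas phase. Next on the board, from B3LYP-D3(BJ)/def2-SVP to B3LYP-D3(BJ)/def2-TZVP//B3LYP-D3(BJ)/def2-SVP the barrier, counted from the reactant at its lowest located minimum, moves by 0.8 kcal/mol: the two values count as about the same; both barriers are in electronic energy in the gas phase.

Where does the step lead, once C2-N1 stands? We get a -25.1 kcal/mol reaction energy at B3LYP-D3(BJ)/def2-SVP in the gas phase, in electronic energy, between the minima at the two ends of the path. The calculation finds a -21.2 kcal/mol reaction energy at ωB97M-V/def2-TZVP//B3LYP-D3(BJ)/def2-SVP in the gas phase, in electronic energy, between the minima at the two ends of the path.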